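`C[C@@H:5](c1ccco1)/[CH:1]=[CH:7]\[CH:6]=[CH2:4]`

Two bonds to hydrogen carry this step: H5-C5 breaks and H5-C4 forms. In the starting material `C[C@@H:5](c1ccco1)/[CH:1]=[CH:7]\[CH:6]=[CH2:4]`, H5 stands on C5, the carbon that also holds the methyl group and the furan ring. From C5 a chain runs through C1, C7 and C6 to the methylene end C4. In the same step the double bonds move along that chain. C5-C1 rises to a double bond and C7-C6 rises to a double bond. C1-C7 drops to a single bond and C6-C4 drops to a single bond. The product `C/[C:5](c1ccco1)=[CH:1]\[CH:7]=[CH:6]/[CH3:4]` has a new methyl group at C4, and its diene now begins at the carbon that bears the furan.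

The saddle point and the minima on both sides were optimised at B3LYP-D3(BJ)/def2-SVP in the gas phase; each other level is a single point on those structures. How high is the climb for moving H5 from C5 to C4? What does each of the other two levels make of it? And what does the step give back at the end?

A word on bookkeeping comes ahead of the values: energies are given in electronic energy at B3LYP-D3(BJ)/def2-SVP in the gas phase, unless something else is named, and a barrier is counted from the reactant at its lowest located minimum. For the hydrogen shift itself, with the saddle point and the minima on both sides kept as optimised at B3LYP-D3(BJ)/def2-SVP, the barrier in electronic energy above the reactant at its lowest located minimum in the gas phase comes to 32.0 kcal/mol at B3LYP-D3(BJ)/def2-SVP, 36.2 kcal/mol at M06-2X/def2-TZVP and 31.3 kcal/mol at PBE0-D3(BJ)/def2-TZVP.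

Now the two sides of the step. The geometry's own level yields a reaction energy of -10.8 kcal/mol in electronic energy between the separate, relaxed molecules of the two sides at B3LYP-D3(BJ)/def2-SVP in the gas phase. The next single point returns a reaction energy of -8.3 kcal/mol in electronic energy between the separate, relaxed molecules of the two sides at M06-2X/def2-TZVP//B3LYP-D3(BJ)/def2-SVP in the gas phase. The remaining one has a reaction energy of -10.3 kcal/mol in electronic energy between the separate, relaxed molecules of the two sides at PBE0-D3(BJ)/def2-TZVP//B3LYP-D3(BJ)/def2-SVP in the gas phase.

What is left is the distance of each barrier from that of the geometry's own level. Set against B3LYP-D3(BJ)/def2-SVP, M06-2X/def2-TZVP//B3LYP-D3(BJ)/def2-SVP raises the barrier, counted from the reactant at its lowest located minimum, by 4.3 kcal/mol, both in electronic energy in the gas phase. Set against B3LYP-D3(BJ)/def2-SVP, PBE0-D3(BJ)/def2-TZVP//B3LYP-D3(BJ)/def2-SVP moves the barrier, counted from the reactant at its lowest located minimum, by 0.7 kcal/mol, which counts as about the same, both in electronic energy in the gas phase.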